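`CN(C)C(=O)[C@:4]12[CH:7]=[CH:10][C@H:6]([CH:3]=[CH:1]1)[CH2:11][CH2:8]2`

The bonds to look at are C4-C8 and C6-C11, both in this reaction: `CN(C)C(=O)[C@:4]12[CH:7]=[CH:10][C@H:6]([CH:3]=[CH:1]1)[CH2:11][CH2:8]2>>CN(C)C(=O)[c:4]1[cH:7][cH:10][cH:6][cH:3][cH:1]1.[CH2:11]=[CH2:8]`. The step drawn here, read from left to right, is a retro-Diels-Alder loss of an alkene from a bicyclooctadiene to an arene.

C4-C8 and C6-C11 break, and nothing has to be made between atoms that start apart: C8 and C11 are already joined to each other, and C4, C7, C10, C6, C3 and C1 are already joined in a ring. The starting material is a bicyclic carbon skeleton with an amide on it. C4 and C6 are the two bridgeheads, and three bridges of two carbons each run between them: C7 and C10, joined by a double bond; C1 and C3, joined by a double bond; and the saturated pair C8 and C11. Any two of these bridges, with the bridgeheads, make a six-membered ring.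

C4 has four carbon neighbours and no hydrogen: C7, C1, C8 and the carbonyl carbon of the dimethylamide group. That carbonyl carbon bears the oxygen and the nitrogen, and the nitrogen bears two methyl groups. C6 has a hydrogen where C4 has the amide, alongside its neighbours C10, C3 and C11. C7, C10, C1 and C3 each bear one hydrogen, and C8 and C11 are methylene groups with two hydrogens each. As drawn, the two breaking bonds differ at one end: C4-C8 ends on a carbon with no hydrogen, C6-C11 on a carbon with one.

The other changes sit in bonds that stay. C11-C8 rises to a double bond. C4-C7, C4-C1, C10-C6 and C6-C3 gain double-bond character, and C7-C10 and C3-C1 give up theirs. The dimethylamide group has no bond among the changes.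

What is new on the right is a benzene ring carrying the dimethylamide group on C4 and a hydrogen on C6, and a separate ethene made of C8 and C11.

Counted from the reactant at its lowest located minimum; in this class one molecule passes through the saddle point; all at B3LYP-D3(BJ)/def2-SVP, geometries and harmonic frequencies too, as an ideal gas at 298.15 K and 1 atm. Added here are the changes in zero-point energy and thermal enthalpy and the entropy term, which is minus the temperature times the change in entropy. In electronic energy 29.0 kcal/mol, in free energy 25.4 kcal/mol: this reaction's correction comes to -3.6 kcal/mol. The entropy term alone comes to -1.4 kcal/mol: a single molecule keeps its translation and nearly all its rotation on the way to the saddle point. Over 113 counted reactions of the class: a median of -3.0 kcal/mol, -3.4 kcal/mol to -2.7 kcal/mol for four in five; here it lies under that range. What to try on a further reaction of the class: take off 3.0 kcal/mol, allow a margin of 0.4 kcal/mol; at least four cases in five stayed inside that. For this reaction the median correction gives 26.0 kcal/mol, the computed barrier 25.4 kcal/mol: a gap of 0.6 kcal/mol, outside the margin.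

How often such an estimate holds was counted on some computed cases of the class; for further cases it may hold less often.

With the geometries unchanged, a better level, ωB97M-V/def2-TZVP, gives this step an electronic barrier of 36.0 kcal/mol.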